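The forecaster could see two drawn molecules, the product, and the list of bonds that change. It saw no energy, no length and no bond order.

What do the drawings show? Partner A is `C=C[CH:4]=[C:7]=O`, which bears C4 and C7, and partner B is `[CH:9]1=[CH:5]OCCC1`, which bears C5 and C9. In the product the four labelled carbons make up a four-membered ring that carries a carbonyl group at C7 and a vinyl group at C4, and this ring shares the C9-C5 edge with the six-membered ring that holds the oxygen. C4-C5 forms and C7-C9 forms. C4-C7 drops to a single bond, and C9-C5 drops to a single bond.

Which carbons should find each other most readily? The forecaster reasoned that C7 would be the electrophilic site, since it carries the cumulated carbonyl. It reasoned that the ring oxygen would push electron density through the double bond onto C9. The forecaster therefore expected a short C7-C9 contact at the saddle point. C4-C5 was expected to remain long, closing only as C4 would swing in to complete the ring.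

How high a climb, and where along the way? The forecaster thought that the vinyl group on C4 would spread the developing charge and would ease the barrier. It reasoned that the oxygen-bearing alkene should react more readily than a plain alkene. The forecaster expected a moderate barrier and a release of energy, and it expected a transition state that would be reached early.

Now the geometry of the optimised saddle point, beginning with the contact between the carbonyl carbon and C9. The structure has C7-C9 at 1.74 Å at the transition state. For this distance, the forecast of 2.05 Å for C7-C9 was 0.31 Å too long.

The other new bond comes next. Here the calculation places C4-C5 at 2.83 Å. The forecast of 2.70 Å for C4-C5 was 0.13 Å too short, which counts as a hit.

How far have the bonds come? A word on definitions: bond orders are Wiberg bond orders in the IAO basis and charges are IAO charges, at B3LYP-D3(BJ)/def2-SVP. By that count C7-C9 stands at 67% of its change in bond order at the transition state, and C4-C5 stands at 14% of its change in bond order. Over the pair, the two forming bonds have made 41% of their change in bond order on average. On the position of the saddle point along the path, the blind forecast that the transition state would be early does not hold: the saddle point is central.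

What does the overall change give back, and what does the climb cost? Throughout, energies are given in electronic energy at ωB97M-V/def2-TZVP//B3LYP-D3(BJ)/def2-SVP in the gas phase, unless something else is named, and a barrier is counted from the separated molecules. The ring closure comes with a -21.4 kcal/mol reaction energy in electronic energy between the separate, relaxed molecules of the two sides at ωB97M-V/def2-TZVP//B3LYP-D3(BJ)/def2-SVP in the gas phase. To reach the saddle point the two molecules face an 18.3 kcal/mol barrier in electronic energy above the separated molecules at ωB97M-V/def2-TZVP//B3LYP-D3(BJ)/def2-SVP in the gas phase. Concerning that height, the blind forecast of 17.0 kcal/mol for the barrier in electronic energy above the separated molecules at ωB97M-V/def2-TZVP//B3LYP-D3(BJ)/def2-SVP in the gas phase was 1.3 kcal/mol too low, which counts as a hit.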